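`[H]/[N:3]=[C:2](O)\[C:1](O)=[CH:5]\O`

Hydroxyl groups sit on C2, C1 and C5 of the open chain in `[H]/[N:3]=[C:2](O)\[C:1](O)=[CH:5]\O>>O[C@@H:5]1[NH:3][C:2](O)=[C:1]1O`, and N3 and C5 each bear a hydrogen. Sorted by what happens to the bonds, this step stands with steps that start from one molecule, from a public data set, recomputed at one level, in which likewise a carbon-nitrogen bond forms, a carbon-carbon single bond becomes a double bond, a carbon-carbon double bond becomes a single bond and a carbon-nitrogen double bond becomes a single bond. The sorting looks at the changing bonds and at which of them share an atom, at nothing beyond in the molecule; the members hold up to 9 non-hydrogen atoms. The four reacting atoms run in the order N3, C2, C1, C5, with double bonds at C2-N3 and C1-C5 and the single bond C2-C1 between them. C2, with its hydroxyl group and its double bond to N3, makes an imidic acid unit, and the hydroxyl-bearing pair C1 and C5, joined by their double bond, makes an enediol unit. C2 and C1 carry no hydrogen. N3 and C5 stand at the two termini of this chain and share no bond in the reactant. In the step, C5-N3 forms and joins the two termini. C1-C5 drops to a single bond, C2-N3 drops to a single bond, and C2-C1 rises to a double bond. At the saddle point the reacting atoms form a ring of four atoms. What is new in the product is a four-membered ring of one nitrogen and three carbons. C5 is now a stereocentre within that ring, and N3 a ring nitrogen bonded to two carbons and its hydrogen; the double bond of the ring carries a hydroxyl group on each of its carbons. B3LYP-D3(BJ)/def2-SVP, gas phase, for energies, geometries and harmonic frequencies alike; in this class one molecule passes through the saddle point, and both barriers count from the minimum at the reactant end of the path. No vibration is ever at rest; what all of them keep at absolute zero is the zero-point energy, and its change enters the barrier. This step's barrier goes from 54.7 kcal/mol in electronic energy to 53.7 kcal/mol with zero-point energy: by -1.0 kcal/mol. Four in five of 212 counted steps of the class show a correction from -2.0 kcal/mol to -0.8 kcal/mol, median -1.3 kcal/mol; this step's correction lies inside that range. Taking 1.3 kcal/mol off the electronic barrier of each of these steps gave the one with zero-point energy to within 0.7 kcal/mol in at least four cases in five: the margin to keep. Applied here the rule yields 53.4 kcal/mol, the calculation 53.7 kcal/mol; that leaves 0.3 kcal/mol, which is inside the margin.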